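`C[C:5]([CH:9]=[CH2:8])=[CH2:2].N#C[C:4]#[C:6]C#N>>C[C:5]1=[CH:9][CH2:8][C:4](C#N)=[C:6](C#N)[CH2:2]1`

`C[Si](C)(C)[C:5]([CH:9]=[CH2:8])=[CH2:2].N#C[C:4]#[C:6]C#N>>C[Si](C)(C)[C:5]1=[CH:9][CH2:8][C:4](C#N)=[C:6](C#N)[CH2:2]1`

As drawn, from left to right, either reaction is a Diels-Alder reaction with an alkyne as the dienophile.

Common to the methyl member and the trimethylsilyl member is the dienophile `N#C[C:4]#[C:6]C#N`, an alkyne whose carbons C4 and C6 each carry one cyano group. Also common is the diene chain: C5-C2 and C8-C9 are double bonds, linked by the single bond C9-C5, and C2 and C8 are methylene ends. In both reactions two bonds form, C8-C4 and C2-C6, and no bond breaks. C5-C2 drops to a single bond, and C8-C9 drops to a single bond. C9-C5 rises to a double bond, and C4-C6 drops from a triple to a double bond. The diene of the methyl member, `[CH2:8]=[CH:9][C:5](=[CH2:2])C`, bears a methyl group on C5. The diene of the trimethylsilyl member, `[CH2:8]=[CH:9][C:5](=[CH2:2])[Si](C)(C)C`, bears a trimethylsilyl group on that atom, attached through silicon. C5 is an inner carbon of the diene: it takes part in neither new bond, and it stands next to C2, which gains one. Each product, `C[C:5]1=[CH:9][CH2:8][C:4](C#N)=[C:6](C#N)[CH2:2]1` for the methyl member and `C[Si](C)(C)[C:5]1=[CH:9][CH2:8][C:4](C#N)=[C:6](C#N)[CH2:2]1` for the trimethylsilyl member, is a six-membered carbon ring of C2, C5, C9, C8, C4 and C6, with the changed group on C5 and a cyano group on each of C4 and C6.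

Two barriers that lie 1.0 kcal/mol or less apart count as too close to call; the numbers compared are electronic energies at B3LYP-D3(BJ)/def2-SVP; one set of geometries, from the gas phase, serves both media; a barrier means, for both members, the height above the separated molecules.

In the gas phase the calculation gives 10.8 kcal/mol for the methyl member and 8.5 kcal/mol for the trimethylsilyl member; between the two lies a gap of 2.3 kcal/mol, the trimethylsilyl member being the lower.

In a conductor-like polarizable continuum model of acetonitrile, the methyl member has a barrier of 7.9 kcal/mol and the trimethylsilyl member one of 6.1 kcal/mol; the trimethylsilyl member's is the lower by 1.8 kcal/mol.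

Set against the gas phase, the conductor-like model of acetonitrile moves the methyl member's barrier by -2.9 kcal/mol and the trimethylsilyl member's by -2.4 kcal/mol; the gap, the trimethylsilyl member's barrier less the methyl member's, goes from -2.3 kcal/mol to -1.8 kcal/mol: a move of 0.5 kcal/mol.

Taking the counted pairs of the class together, 61 pairs of 81 reactions, a single barrier moves by a median of 1.3 kcal/mol, the gap of a pair by a median of 0.5 kcal/mol, signs left aside; eight of ten gaps stay within 0.9 kcal/mol; where the gap is called in the gas phase, in 39 pairs, the order holds in the conductor-like model of acetonitrile in 37, turns in none and is too close to call in 2; this pair is one of those counted.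

As for a further pair of this class, the gap in the conductor-like model of acetonitrile is usually found within 0.9 kcal/mol of the gap in the gas phase; a single barrier is another matter: its median move, 1.3 kcal/mol, is at least twice the gap's, 0.5 kcal/mol; these numbers leave aside how near the continuum model comes to the truth.

Worked on this pair: a move of 0.5 kcal/mol, within the allowance of 0.9 kcal/mol; the trimethylsilyl member has the lower barrier in the gas phase and in the conductor-like model of acetonitrile alike: the order holds.

How often such an estimate holds was counted on some computed cases of the class; for further cases it may hold less often.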